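Two bonds have to break in `COC(=O)[C:6]1=[C:5](C(OC)OC)[CH2:4][N:9]=[N:1][CH2:7]1>>COC(=O)[C:6]([C:5](C(OC)OC)=[CH2:4])=[CH2:7].[N:9]#[N:1]`: C4-N9 and C7-N1. No new connection between atoms has to be made; what else changes is the order of bonds between atoms that stay joined. The reactant is a six-membered ring running C4, C5, C6, C7, N1, N9. C6 carries the ester group, C5 carries the dimethoxymethyl group, and C4 and C7 are methylene carbons. As the ring opens, C4-C5 rises to a double bond, and C6-C7 rises to a double bond, while C5-C6 drops to a single bond. N1-N9, a double bond in the ring, becomes the triple bond of the departing nitrogen molecule. The step drawn here, read from left to right, is a retro-Diels-Alder loss of dinitrogen from a 3,6-dihydropyridazine to a diene.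

How high does the saddle point of this step stand, what is the energy of the whole step, and how far do these numbers differ from level to level? The saddle point and the minima on both sides were optimised at B3LYP-D3(BJ)/def2-SVP, and M06-2X/6-31G(d) and M06-2X/6-311+G(d,p) enter as single points on those structures. The discussion concerns this one saddle point and these three levels, and it makes no claim on which of them is right. The level is B3LYP-D3(BJ)/def2-SVP in the gas phase and the energies are given in electronic energy, unless something else is named; a barrier is counted from the reactant at its lowest located minimum.

At the geometry's own level, the step has a barrier of 10.8 kcal/mol in electronic energy above the reactant at its lowest located minimum at B3LYP-D3(BJ)/def2-SVP in the gas phase. The next single point assigns it a barrier of 12.2 kcal/mol in electronic energy above the reactant at its lowest located minimum at M06-2X/6-31G(d)//B3LYP-D3(BJ)/def2-SVP in the gas phase. The remaining single point assigns it a barrier of 12.0 kcal/mol in electronic energy above the reactant at its lowest located minimum at M06-2X/6-311+G(d,p)//B3LYP-D3(BJ)/def2-SVP in the gas phase.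

Now the energy of the whole step, from the ring to the diene `C=C(C(=C)C(OC)OC)C(=O)OC` and dinitrogen `N#N`. At the geometry's own level, the step has a -27.0 kcal/mol reaction energy in electronic energy between the separate, relaxed molecules of the two sides at B3LYP-D3(BJ)/def2-SVP in the gas phase. The next single point assigns it a -29.1 kcal/mol reaction energy in electronic energy between the separate, relaxed molecules of the two sides at M06-2X/6-31G(d)//B3LYP-D3(BJ)/def2-SVP in the gas phase. The remaining single point assigns it a -33.8 kcal/mol reaction energy in electronic energy between the separate, relaxed molecules of the two sides at M06-2X/6-311+G(d,p)//B3LYP-D3(BJ)/def2-SVP in the gas phase.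

How far does each single point stand from the geometry's own level on the barrier? To begin with, in electronic energy in the gas phase, the change from B3LYP-D3(BJ)/def2-SVP to M06-2X/6-31G(d)//B3LYP-D3(BJ)/def2-SVP raises the barrier, counted from the reactant at its lowest located minimum, by 1.4 kcal/mol. For the remaining single point, in electronic energy in the gas phase, the change from B3LYP-D3(BJ)/def2-SVP to M06-2X/6-311+G(d,p)//B3LYP-D3(BJ)/def2-SVP raises the barrier, counted from the reactant at its lowest located minimum, by 1.2 kcal/mol.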